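`COC(=O)[C:5]1=[C:7](c2ccccc2F)[N:2](C)[C:6](=[O:1])[C:3]1=[O:9]>>COC(=O)[C:5](/[C:7](c1ccccc1F)=[N:2]/C)=[C:3]=[O:9].[C-:6]#[O+:1]`

`COC(=O)[C:5]1=[C:7](c2ccco2)[N:2](C)[C:6](=[O:1])[C:3]1=[O:9]>>COC(=O)[C:5](/[C:7](c1ccco1)=[N:2]/C)=[C:3]=[O:9].[C-:6]#[O+:1]`

The two reactions drawn here belong to one class: read from left to right, each is a loss of carbon monoxide from a pyrrole-2,3-dione to an imidoylketene.

The single change between the two structures is the group on C7: a 2-fluorophenyl ring in the 2-fluorophenyl member, a 2-furyl ring in the 2-furyl member. In the 2-fluorophenyl ring, the fluorine stands on the ring carbon next to the one bonded to C7. In the 2-furyl ring, the ring oxygen stands next to the carbon bonded to C7.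

The rest of the drawing is the same in both. Each reactant contains a five-membered ring of one nitrogen and four carbons. N2 carries a methyl group and is joined to C6 and C7. C6 is an amide carbonyl carbon bearing O1, and C3 beside it is a ketone carbon bearing O9. C5 carries the methyl ester and is joined to C3 and, by the ring's carbon-carbon double bond, to C7.

In both reactions two bonds break, N2-C6 and C6-C3, and C6 leaves the ring with O1 still attached. No bond forms between atoms that were apart. The ring opens to a chain: N2-C7 rises to a double bond, C5-C7 drops to a single bond, and C3-C5 rises to a double bond, while the departing C6-O1 rises to a triple bond.

The changed group is therefore bonded directly to C7, an atom that keeps its three neighbours while two of its bonds change order. C7 is next to N2, one end of the broken N2-C6 bond.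

The products are carbon monoxide, made of C6 and O1, and an open-chain ketene, with C5, C3 and O9 as its ketene unit. The ester stays on C5, and the changed group stays on C7 beside the methyl-bearing imine nitrogen N2.

Gaps of 1.0 kcal/mol or less are left uncalled; the zero of both barriers is the reactant at its lowest located minimum; each structure is the one optimised in the gas phase, and the solvent model is laid on it by a single point; all barriers here are electronic energies from one level, B3LYP-D3(BJ)/def2-SVP.

The barriers in the gas phase are 45.4 kcal/mol for the 2-fluorophenyl member and 48.8 kcal/mol for the 2-furyl member: the 2-fluorophenyl member has the lower one, by 3.4 kcal/mol.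

In a conductor-like polarizable continuum model of acetonitrile, the 2-fluorophenyl member has a barrier of 51.5 kcal/mol and the 2-furyl member one of 52.8 kcal/mol: the two lie 1.3 kcal/mol apart, and the 2-fluorophenyl member has the lower barrier.

The change from the gas phase to the conductor-like model of acetonitrile moves the 2-fluorophenyl member's barrier by +6.1 kcal/mol and the 2-furyl member's by +4.0 kcal/mol: the gap (the 2-furyl member's barrier less the 2-fluorophenyl member's) goes from +3.4 kcal/mol to +1.3 kcal/mol and so moves by 2.1 kcal/mol.

Across 202 counted pairs of 139 reactions in this class, 5.0 kcal/mol is the median size of a barrier's move and 0.7 kcal/mol that of a gap's; eight of ten gaps move by 1.6 kcal/mol or less; counted over the 139 pairs whose gap is called in the gas phase: the same order in the conductor-like model of acetonitrile in 125, the other order in none, too close to call in 14; this pair is one of those counted.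

Where a further pair of the class comes in, the gap in the gas phase stands for the gap in the conductor-like model of acetonitrile, give or take 1.6 kcal/mol in eight cases of ten; the barriers themselves move at least twice as far: 5.0 kcal/mol in the median against 0.7 kcal/mol; what is counted is how the change of medium carries through a pair, not the error of the continuum model.

This pair's gap moves by 2.1 kcal/mol, beyond the 1.6 kcal/mol that eight of ten keep; the 2-fluorophenyl member has the lower barrier in the gas phase and in the conductor-like model of acetonitrile alike: the order holds.

How often such an estimate holds was counted on some computed cases of the class; for further cases it may hold less often.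

On the same geometries the more reliable ωB97M-V/def2-TZVP gives gas-phase barriers of 42.7 kcal/mol for the 2-fluorophenyl member and 43.5 kcal/mol for the 2-furyl member. By those values the two barriers are too close to rank. In acetonitrile, by the same solvent shifts as above, they become 48.8 kcal/mol for the 2-fluorophenyl member and 47.5 kcal/mol for the 2-furyl member, so there the 2-furyl member has the lower barrier, the reverse of the order found above.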